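The place to start is the ring of atoms in which the bonds change, and for that I want the reaction in front of me: `COC(=O)[N:8]=[N+:4]=[N-:7].C[C:6]([N+](=O)[O-])=[CH2:9]>>COC(=O)[N:8]1[N:4]=[N:7][CH2:9][C@@:6]1(C)[N+](=O)[O-]`. As drawn, from left to right, this step is a 1,3-dipolar cycloaddition of an azide to an alkene. On the left stands the azide, a chain of three nitrogens, N8, N4 and N7, with the ester group on N8. The alkene has a methylene end, C9, and its other carbon, C6, carries a methyl group and a nitro group. At the saddle point the reacting atoms form a ring of five atoms: those three nitrogens plus C6 and C9. Reading across the arrow, two bonds form, N8-C6 and N7-C9. N8-N4 drops to a single bond, and C6-C9 drops to a single bond. In the product C6 is a ring carbon that bears both its methyl group and its nitro group, and the ester group stays on N8.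

As someone who makes molecules, I want to know what it costs to reach the saddle point and what the whole step pays back. How high is the barrier? What is the reaction energy? And how far do those numbers differ from one level of theory to another? The saddle point and the minima on both sides were optimised at B3LYP-D3(BJ)/def2-SVP, and each of the other levels is a single point on those geometries.

What follows is electronic energy at B3LYP-D3(BJ)/def2-SVP in the gas phase, with each barrier counted from the separated molecules, wherever nothing else is named. Starting with the level that produced the structures, the calculation gives a barrier of 12.8 kcal/mol in electronic energy above the separated molecules at B3LYP-D3(BJ)/def2-SVP in the gas phase. The whole step, from the two molecules to the ring, carries a reaction energy that comes to -28.9 kcal/mol in electronic energy between the separate, relaxed molecules of the two sides at B3LYP-D3(BJ)/def2-SVP in the gas phase.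

Now the other levels, with the two on this basis set taken ahead of the one on a different basis set. Next in line comes a barrier of 12.7 kcal/mol in electronic energy above the separated molecules at PBE0-D3(BJ)/def2-SVP//B3LYP-D3(BJ)/def2-SVP in the gas phase. Beside it stands a reaction energy that comes to -36.3 kcal/mol in electronic energy between the separate, relaxed molecules of the two sides at PBE0-D3(BJ)/def2-SVP//B3LYP-D3(BJ)/def2-SVP in the gas phase. With B3LYP-D3(BJ)/def2-SVP as the reference, PBE0-D3(BJ)/def2-SVP//B3LYP-D3(BJ)/def2-SVP moves the barrier, counted from the separated molecules, by no more than 0.1 kcal/mol, in electronic energy in the gas phase: the two values count as about the same.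

Then I turn to a barrier of 17.4 kcal/mol in electronic energy above the separated molecules at ωB97X-D/def2-SVP//B3LYP-D3(BJ)/def2-SVP in the gas phase. The whole step here carries a reaction energy that comes to -35.3 kcal/mol in electronic energy between the separate, relaxed molecules of the two sides at ωB97X-D/def2-SVP//B3LYP-D3(BJ)/def2-SVP in the gas phase. With B3LYP-D3(BJ)/def2-SVP as the reference, ωB97X-D/def2-SVP//B3LYP-D3(BJ)/def2-SVP gives a barrier, counted from the separated molecules, that is 4.6 kcal/mol higher, in electronic energy in the gas phase.

The last level brings a different method and a different basis set. Its entry for the saddle point is a barrier of 22.8 kcal/mol in electronic energy above the separated molecules at M06-2X/def2-TZVP//B3LYP-D3(BJ)/def2-SVP in the gas phase. For the whole step it has a reaction energy that comes to -27.7 kcal/mol in electronic energy between the separate, relaxed molecules of the two sides at M06-2X/def2-TZVP//B3LYP-D3(BJ)/def2-SVP in the gas phase. With B3LYP-D3(BJ)/def2-SVP as the reference, M06-2X/def2-TZVP//B3LYP-D3(BJ)/def2-SVP gives a barrier, counted from the separated molecules, that is 10.0 kcal/mol higher, in electronic energy in the gas phase.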